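I begin with what the forecaster could see. It saw the structures, the bonds that change, the level, the medium and the question. It saw no number of the calculation. I put myself in the same place and look at the drawing: `[CH:8]#[N+:1][CH2-:5].C/[CH:7]=[CH:9]/C1OCCO1>>C[C@@H:7]1[CH2:5][N:1]=[CH:8][C@H:9]1C1OCCO1`.

As drawn, from left to right, this step is a 1,3-dipolar cycloaddition of a nitrile ylide to an alkene.

Partner A is `[CH:8]#[N+:1][CH2-:5]`, which bears N1, C5 and C8, and partner B is `C/[CH:7]=[CH:9]/C1OCCO1`, which bears C7 and C9.

I read off the structures before I think about energy. C5 is a methylene end. C8 carries one hydrogen and sits on the other side of N1. C7 carries a methyl group. C9 carries a ring with two oxygens. Two bonds form, C8-C9 and C5-C7. C9-C7 drops to a single bond, and N1-C8 drops from a triple to a double bond. The product is a five-membered ring. That much is settled by the drawing, and I commit to it.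

Now the forecaster's reasoning, in my own short form. The forecaster judged partner A an electron-rich dipole, so it expected the filled orbital of partner A to donate into the empty orbital of partner B. It expected that filled orbital to sit mainly on C5, which is probably mistaken, as a simple nitrile ylide usually has the larger coefficient on the nitrile carbon, C8. It reasoned that the acetal group on C9 should push the empty orbital toward C7. The forecaster concluded that C5-C7 should be clearly shorter than C8-C9 at the transition state. The forecaster reasoned that a reactive dipole should keep the barrier down, and that the entropy lost in closing the ring should push it back up. The forecaster expected a strongly exergonic step to have an early transition state, with both forming bonds still long.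

I move on to the calculation and go straight to the saddle point. The search ends at a structure with a single imaginary frequency of 362i cm-1, and the path runs in one stage.

I take the two forming bonds one at a time. The optimised structure has C8-C9 measuring 2.39 Å at the transition state. The forecast of 2.60 Å for C8-C9 proved 0.21 Å too long. The same structure has C5-C7 measuring 2.52 Å. The forecast of 2.25 Å for C5-C7 proved 0.27 Å too short. Side by side, C5-C7 at the transition state, 2.52 Å, is longer than C8-C9, 2.39 Å. The finished ring has C8-C9 measuring 1.52 Å at the product end of the path and C5-C7 measuring 1.56 Å.

Lengths alone leave a question open. How far have the bonds come? Bond orders are Wiberg bond orders in the IAO basis and charges are IAO charges, at B3LYP-D3(BJ)/def2-SVP. I read a C8-C9 bond order of 0.23 at the transition state and a C5-C7 bond order of 0.23. The two bonds already present in the partners carry a C9-C7 bond order of 1.65 and an N1-C5 bond order of 1.44. Now the progress. C8-C9 has made 23% of its change in bond order, and C5-C7 has made 24% of its change in bond order. C5-C7 and C8-C9 are about equally far along at the transition state. On average the two forming bonds stand at 23% of their change in bond order at the transition state, with a synchronicity of 0.98 at the transition state. The blind forecast that the transition state would be early holds: the saddle point is early.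

What about the charge between the partners? Partner A has given up 0.10 e of charge at the transition state, and partner B has taken up 0.10 e of charge at the transition state. One atom will do as a spot check. C8 goes from -0.21 e on C8 at the reactant end of the path to -0.09 e on C8 at the transition state.

Now I need energies, so I fix the convention once. Unless the sentence names something else, read every energy as free energy (low modes after Grimme, 1 atm) at ωB97M-V/def2-TZVP on geometries from B3LYP-D3(BJ)/def2-SVP in the gas phase and every barrier as measured from the complex of the two partners.

What does it cost to deform the partners? The electronic distortion energy of partner B at B3LYP-D3(BJ)/def2-SVP in the gas phase, 5.6 kcal/mol, is smaller than that of partner A, 10.9 kcal/mol. Against that stands an electronic interaction energy of -11.2 kcal/mol between the two distorted partners at the transition state at B3LYP-D3(BJ)/def2-SVP in the gas phase. I also want the end of the path. The step as a whole comes with a -63.6 kcal/mol reaction energy at ωB97M-V/def2-TZVP//B3LYP-D3(BJ)/def2-SVP in the gas phase, in free energy (low modes after Grimme, 1 atm), between the minima at the two ends of the path.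

One quantity remains, the barrier itself. Keeping the structures of the saddle point and of the minima on both sides as B3LYP-D3(BJ)/def2-SVP gave them, the barrier in free energy (low modes after Grimme, 1 atm) above the complex of the two partners in the gas phase is 13.3 kcal/mol at B3LYP-D3(BJ)/def2-SVP, 14.0 kcal/mol at B3LYP-D3(BJ)/def2-TZVP, 12.3 kcal/mol at PBE0-D3(BJ)/def2-TZVP, 15.2 kcal/mol at ωB97X-D/6-311+G(d,p) and 14.8 kcal/mol at ωB97M-V/def2-TZVP. The blind forecast of 12.0 kcal/mol for the barrier in free energy (low modes after Grimme, 1 atm) above the complex of the two partners at ωB97M-V/def2-TZVP//B3LYP-D3(BJ)/def2-SVP in the gas phase proved 2.8 kcal/mol too low.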